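`C[C:1](=O)[N:7](O)[NH:5]N`

Four atoms carry the whole change: C1, N7, N5 and H5 form a ring of four at the saddle point. In the reactant `C[C:1](=O)[N:7](O)[NH:5]N` the acetyl carbon C1 is bonded to N7, which also bears a hydroxyl group. N7 is bonded to N5, and N5 holds H5 and an amino group.

What has to happen to reach `C[CH:1]=O` and `N/[N:5]=[N:7]\O`? The bond N7-C1 breaks and the bond N5-H5 breaks. The bond C1-H5 forms, which turns the acetyl group into the aldehyde. The bond N7-N5 rises to a double bond in the nitrogen fragment that is left. The hydrogen thus crosses the ring from N5 to C1 in the same step in which C1 leaves N7.

On which footing are the energies of this step given? The convention is this: what follows is electronic energy at B3LYP-D3(BJ)/def2-SVP in the gas phase wherever nothing else is named, with each barrier counted from the minimum at the reactant end of the path. The saddle point and the minima on both sides were optimised there, and each of the other two levels is a single point on those structures.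

How does the barrier of this one saddle point differ from level to level? Two other levels are at hand.

What does the first change of level do? According to the calculation, going from B3LYP-D3(BJ)/def2-SVP to M06-2X/def2-TZVP//B3LYP-D3(BJ)/def2-SVP, in electronic energy in the gas phase, raises the barrier, counted from the minimum at the reactant end of the path, by 6.5 kcal/mol.

What does the second change of level do? Here, going from B3LYP-D3(BJ)/def2-SVP to ωB97M-V/def2-TZVP//B3LYP-D3(BJ)/def2-SVP, in electronic energy in the gas phase, raises the barrier, counted from the minimum at the reactant end of the path, by 5.4 kcal/mol.

How high, then, is the barrier itself at each of the three levels? In the same order of levels, with the saddle point and the minima on both sides kept as optimised at B3LYP-D3(BJ)/def2-SVP, the barrier in electronic energy above the minimum at the reactant end of the path in the gas phase comes to 68.7 kcal/mol at B3LYP-D3(BJ)/def2-SVP, 75.2 kcal/mol at M06-2X/def2-TZVP and 74.2 kcal/mol at ωB97M-V/def2-TZVP.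

What separates the two ends of the path? The geometry's own level yields a reaction energy of 0.2 kcal/mol in electronic energy between the minima at the two ends of the path at B3LYP-D3(BJ)/def2-SVP in the gas phase. The first single point has a reaction energy of 3.7 kcal/mol in electronic energy between the minima at the two ends of the path at M06-2X/def2-TZVP//B3LYP-D3(BJ)/def2-SVP in the gas phase. The second single point has a reaction energy of 2.3 kcal/mol in electronic energy between the minima at the two ends of the path at ωB97M-V/def2-TZVP//B3LYP-D3(BJ)/def2-SVP in the gas phase.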